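Bonds to track in `Fc1ccccc1/[CH:4]=[CH:8]/[CH2:9][SiH3:1]>>Fc1ccccc1[C@@H:4]([CH:8]=[CH2:9])[SiH3:1]`: Si1-C4 has to form and Si1-C9 has to break. The silyl group, silicon with its three hydrogens, moves from one end of the chain C4, C8, C9 to the other. C9-C8 rises to a double bond and C8-C4 drops to a single bond. The fluorinated ring stays on C4 on both sides of the arrow.

As drawn, from left to right, this step is a 1,3-silyl shift of an allylsilane.

How high is the saddle point between these two structures? One saddle point can carry several correct numbers, so what does "the barrier" mean here? From which minimum is it counted, how far does it move with the level of theory, and how far with the medium? Where does the step end relative to its start?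

Convention for these notes: what follows is electronic energy at ωB97M-V/def2-TZVP on geometries from B3LYP-D3(BJ)/def2-SVP in the gas phase wherever nothing else is named, with each barrier counted from the reactant at its lowest located minimum. The climb from `Fc1ccccc1/C=C/C[SiH3]` to the saddle point comes to a barrier of 46.4 kcal/mol in electronic energy above the reactant at its lowest located minimum at ωB97M-V/def2-TZVP//B3LYP-D3(BJ)/def2-SVP in the gas phase.

Now the zero. This step starts from a single molecule. The minimum at the reactant end of the path is a starting point of its own, and counted from there the step has a barrier of 46.4 kcal/mol in electronic energy above the minimum at the reactant end of the path at ωB97M-V/def2-TZVP//B3LYP-D3(BJ)/def2-SVP in the gas phase.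

Next, the same geometries at other levels. With the saddle point and the minima on both sides kept as optimised at B3LYP-D3(BJ)/def2-SVP, the barrier in electronic energy above the reactant at its lowest located minimum in the gas phase comes to 46.9 kcal/mol at B3LYP-D3(BJ)/def2-SVP, 46.7 kcal/mol at B3LYP-D3(BJ)/6-31G(d), 44.4 kcal/mol at M06-2X/def2-TZVP, 48.7 kcal/mol at ωB97X-D/def2-SVP and 46.4 kcal/mol at ωB97M-V/def2-TZVP.

Each shift against the geometry's own level, one at a time. Set against B3LYP-D3(BJ)/def2-SVP, M06-2X/def2-TZVP//B3LYP-D3(BJ)/def2-SVP lowers the barrier, counted from the reactant at its lowest located minimum, by 2.5 kcal/mol, both in electronic energy in the gas phase. The second comparison: set against B3LYP-D3(BJ)/def2-SVP, ωB97X-D/def2-SVP//B3LYP-D3(BJ)/def2-SVP raises the barrier, counted from the reactant at its lowest located minimum, by 1.8 kcal/mol, both in electronic energy in the gas phase. The third: set against B3LYP-D3(BJ)/def2-SVP, B3LYP-D3(BJ)/6-31G(d)//B3LYP-D3(BJ)/def2-SVP moves the barrier, counted from the reactant at its lowest located minimum, by 0.2 kcal/mol, which counts as about the same, both in electronic energy in the gas phase.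

The medium comes last for the barrier. Four comparisons remain, two continuum models for each of two solvents. Going from the gas phase to a conductor-like polarizable continuum model of acetonitrile at B3LYP-D3(BJ)/def2-SVP, in electronic energy, moves the barrier, counted from the reactant at its lowest located minimum, by 0.2 kcal/mol, which counts as about the same. The second model for that solvent: going from the gas phase to the SMD (solvation model based on density) continuum model of acetonitrile at B3LYP-D3(BJ)/def2-SVP, in electronic energy, moves the barrier, counted from the reactant at its lowest located minimum, by 0.2 kcal/mol, which counts as about the same. For the other solvent, going from the gas phase to a conductor-like polarizable continuum model of toluene at B3LYP-D3(BJ)/def2-SVP, in electronic energy, moves the barrier, counted from the reactant at its lowest located minimum, by 0.1 kcal/mol, which counts as about the same, and going from the gas phase to the SMD (solvation model based on density) continuum model of toluene at B3LYP-D3(BJ)/def2-SVP, in electronic energy, moves the barrier, counted from the reactant at its lowest located minimum, by 0.5 kcal/mol, which counts as about the same.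

That leaves where the step leads. The step ends with a reaction energy of 4.3 kcal/mol in electronic energy between the minima at the two ends of the path at ωB97M-V/def2-TZVP//B3LYP-D3(BJ)/def2-SVP in the gas phase. The same two minima show a reaction energy of 6.1 kcal/mol in electronic energy between the minima at the two ends of the path at B3LYP-D3(BJ)/def2-SVP in the gas phase.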